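Take the drawing and ask which groups sit on or next to the reacting atoms: `C[N:10]1[C:7](=[O:5])[C:8](=[O:9])[CH:4]=[C:2]1C1CC1>>C/[N:10]=[C:2](\C1CC1)[CH:4]=[C:8]=[O:9].[C-:7]#[O+:5]`. The step drawn here, read from left to right, is a loss of carbon monoxide from a pyrrole-2,3-dione to an imidoylketene.

The reactant has a five-membered ring of N10, C7, C8, C4 and C2. What sits on N10? A methyl group, and its ring neighbours are C7 and C2. C7 is a carbonyl carbon bearing O5, and beside it stands C8, a second carbonyl carbon bearing O9. C4 carries one hydrogen and is joined to C2 by a double bond, and C2 carries a cyclopropyl group. Which bonds must break? Two: N10-C7 and C7-C8, the two ring bonds at C7. C7 leaves with O5 as carbon monoxide, drawn with a formal negative charge on C7 and a formal positive charge on O5, and C7-O5 rises to a triple bond. What does the open chain look like? N10-C2 rises to a double bond, which makes an imine. C4-C2 drops to a single bond. C8-C4 rises to a double bond, and C8 ends as the ketene carbon, bonded to C4 and O9.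

The level is B3LYP-D3(BJ)/def2-SVP throughout, and the kind of energy is electronic; the zero of every barrier is the reactant at its lowest located minimum; every structure stays as optimised in the gas phase; a solvent model changes the energy alone. This step's barrier stands at 45.8 kcal/mol in the gas phase and at 48.9 kcal/mol in a conductor-like polarizable continuum model of toluene, a shift of +3.1 kcal/mol with the change of medium. Looking at all 245 counted steps of this class, the barrier shifts by a median of +2.8 kcal/mol, in eight of ten steps by +2.1 kcal/mol to +3.2 kcal/mol; this step is one of the counted; it lies within that span. If a further step of this class is in question, the barrier in the gas phase plus 2.8 kcal/mol serves as the estimate of the one in the conductor-like model of toluene, plus or minus 0.7 kcal/mol, the span's greatest distance from the median; such a margin leaves the continuum model's own error aside. With this step's own numbers the rule reads 45.8 kcal/mol plus 2.8 kcal/mol, or 48.6 kcal/mol, and the calculation in the conductor-like model of toluene has 48.9 kcal/mol; the gap, 0.3 kcal/mol, lies inside the margin; with nothing added the gap would be 3.1 kcal/mol.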